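Question: how high is the barrier for the loss of dinitrogen from `CC[C@H]1[C@H](C=O)[C@@H:1]2[CH:8]=[N:3][C@@:7]1(C)[N:6]=[N:9]2`, and which number does "the barrier" stand for?

Two bonds have to break, C7-N6 and N9-C1, and no new bond joins atoms that were apart. In the labelled reactant `CC[C@H]1[C@H](C=O)[C@@H:1]2[CH:8]=[N:3][C@@:7]1(C)[N:6]=[N:9]2`, C1 and C7 are the two bridgeheads of a bicyclic skeleton with three bridges of two atoms each: C8 and N3; N6 and N9; and the two carbons that bear the aldehyde group and the ethyl group. C7 also carries the methyl group. Four further bonds change their order in the same step. C1-C8 rises to a double bond, C8-N3 drops to a single bond, and C7-N3 rises to a double bond. N6-N9, drawn double in the reactant, is the triple bond of `N#N`. What remains is `CC[C@@H]1C(C)=NC=C[C@H]1C=O`, a six-membered ring with one nitrogen atom.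

How high is the saddle point between these structures? From which point is that height counted? And what becomes of the number when the same geometries are taken to other levels?

Barriers are counted from the reactant at its lowest located minimum; unless something else is named they are given in electronic energy, in the gas phase, at ωB97M-V/def2-TZVP//B3LYP-D3(BJ)/def2-SVP. On that count the calculation arrives at a barrier of 10.6 kcal/mol in electronic energy above the reactant at its lowest located minimum at ωB97M-V/def2-TZVP//B3LYP-D3(BJ)/def2-SVP in the gas phase.

The path also has a starting point of its own, the minimum at its reactant end. Counted from there, the same saddle point has a barrier of 9.9 kcal/mol in electronic energy above the minimum at the reactant end of the path at ωB97M-V/def2-TZVP//B3LYP-D3(BJ)/def2-SVP in the gas phase.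

Now the level of theory. The geometries stay as they are, and only the method for the energy is exchanged. With the saddle point and the minima on both sides kept as optimised at B3LYP-D3(BJ)/def2-SVP, the barrier in electronic energy above the reactant at its lowest located minimum in the gas phase comes to 6.6 kcal/mol at B3LYP-D3(BJ)/def2-SVP, 9.3 kcal/mol at M06-2X/def2-TZVP, 11.5 kcal/mol at ωB97X-D/def2-SVP, 10.7 kcal/mol at ωB97X-D/def2-TZVP and 10.6 kcal/mol at ωB97M-V/def2-TZVP.

The reference for the shifts is the level of the geometry itself. Going through the other levels in turn, set against B3LYP-D3(BJ)/def2-SVP, M06-2X/def2-TZVP//B3LYP-D3(BJ)/def2-SVP raises the barrier, counted from the reactant at its lowest located minimum, by 2.7 kcal/mol, both in electronic energy in the gas phase. Next in the series, set against B3LYP-D3(BJ)/def2-SVP, ωB97X-D/def2-SVP//B3LYP-D3(BJ)/def2-SVP raises the barrier, counted from the reactant at its lowest located minimum, by 4.9 kcal/mol, both in electronic energy in the gas phase. Last in the series, set against B3LYP-D3(BJ)/def2-SVP, ωB97X-D/def2-TZVP//B3LYP-D3(BJ)/def2-SVP raises the barrier, counted from the reactant at its lowest located minimum, by 4.1 kcal/mol, both in electronic energy in the gas phase.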